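In `C=C/[C:5](c1cc(F)cc(F)c1)=[CH:1]\[CH:3]=[CH:7]/[CH3:8]>>C=C[C@H:5](c1cc(F)cc(F)c1)/[CH:1]=[CH:3]\[CH:7]=[CH2:8]`, the reacting atoms lie along one open chain. C5 carries a vinyl group and a phenyl ring with two fluorine atoms, C1, C3 and C7 each carry one hydrogen, and C8 at the end of the chain is a methyl group, with the former H8 as one of its three hydrogens. As drawn, from left to right, this step is a [1,5]-sigmatropic hydrogen shift. Set side by side, the two structures show that H8-C8 breaks and H8-C5 forms. C5 ends up with four single bonds, to the vinyl group, the ring, the former H8 and C1. C1-C5 drops to a single bond and C7-C3 drops to a single bond, while C3-C1 rises to a double bond and C8-C7 rises to a double bond. C8 ends as a methylene end.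

The saddle point and the minima on both sides were optimised at B3LYP-D3(BJ)/def2-SVP. Every other level named below is a single point on those optimised structures. What stands open is plain. How high does the saddle point lie above the reactant at each level? What reaction energy goes with each level? And by how much does each single point differ from the level of the geometries?

What follows is electronic energy at B3LYP-D3(BJ)/def2-SVP in the gas phase wherever nothing else is named, with each barrier counted from the reactant at its lowest located minimum. For the passage of H8 from C8 to C5, the calculation finds a barrier in electronic energy above the reactant at its lowest located minimum at B3LYP-D3(BJ)/def2-SVP in the gas phase that comes to 40.6 kcal/mol. The first single point returns a barrier in electronic energy above the reactant at its lowest located minimum at B3LYP/6-31G(d)//B3LYP-D3(BJ)/def2-SVP in the gas phase that comes to 45.1 kcal/mol. The second comes out with a barrier in electronic energy above the reactant at its lowest located minimum at B3LYP-D3(BJ)/def2-TZVP//B3LYP-D3(BJ)/def2-SVP in the gas phase that comes to 41.9 kcal/mol. With the third, the step has a barrier in electronic energy above the reactant at its lowest located minimum at M06-2X/def2-TZVP//B3LYP-D3(BJ)/def2-SVP in the gas phase that comes to 42.8 kcal/mol. The fourth single point completes the series with a barrier in electronic energy above the reactant at its lowest located minimum at ωB97X-D/6-311+G(d,p)//B3LYP-D3(BJ)/def2-SVP in the gas phase that comes to 42.0 kcal/mol.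

Now the reaction energies, taken in the same sequence of levels. The level of the geometries gives a 10.5 kcal/mol reaction energy in electronic energy between the separate, relaxed molecules of the two sides at B3LYP-D3(BJ)/def2-SVP in the gas phase. The first single point yields an 11.8 kcal/mol reaction energy in electronic energy between the separate, relaxed molecules of the two sides at B3LYP/6-31G(d)//B3LYP-D3(BJ)/def2-SVP in the gas phase. The second has a 9.9 kcal/mol reaction energy in electronic energy between the separate, relaxed molecules of the two sides at B3LYP-D3(BJ)/def2-TZVP//B3LYP-D3(BJ)/def2-SVP in the gas phase. For the third the calculation arrives at an 8.2 kcal/mol reaction energy in electronic energy between the separate, relaxed molecules of the two sides at M06-2X/def2-TZVP//B3LYP-D3(BJ)/def2-SVP in the gas phase. The fourth closes the series with a 7.4 kcal/mol reaction energy in electronic energy between the separate, relaxed molecules of the two sides at ωB97X-D/6-311+G(d,p)//B3LYP-D3(BJ)/def2-SVP in the gas phase.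

Each single point can now be set against the level of the geometries, in the same sequence, for this one saddle point alone. Going from B3LYP-D3(BJ)/def2-SVP to B3LYP/6-31G(d)//B3LYP-D3(BJ)/def2-SVP, in electronic energy in the gas phase, raises the barrier, counted from the reactant at its lowest located minimum, by 4.5 kcal/mol. For the second single point, going from B3LYP-D3(BJ)/def2-SVP to B3LYP-D3(BJ)/def2-TZVP//B3LYP-D3(BJ)/def2-SVP, in electronic energy in the gas phase, raises the barrier, counted from the reactant at its lowest located minimum, by 1.2 kcal/mol. For the third, going from B3LYP-D3(BJ)/def2-SVP to M06-2X/def2-TZVP//B3LYP-D3(BJ)/def2-SVP, in electronic energy in the gas phase, raises the barrier, counted from the reactant at its lowest located minimum, by 2.1 kcal/mol. For the fourth, going from B3LYP-D3(BJ)/def2-SVP to ωB97X-D/6-311+G(d,p)//B3LYP-D3(BJ)/def2-SVP, in electronic energy in the gas phase, raises the barrier, counted from the reactant at its lowest located minimum, by 1.3 kcal/mol.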